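`Fc1c(F)c(F)c(CC[S@@H+:7][SiH2-:6])c(F)c1F>>Fc1c(F)c(F)c(CC[S:7][SiH3:6])c(F)c1F`

`C1CCC(CC[S@@H+:7][SiH2-:6])C1>>C1CCC(CC[S:7][SiH3:6])C1`

Taken from left to right as drawn, each of the two reactions is a shift of a hydrogen from sulfur to silicon in the Lewis adduct of a silylene with a single thiol molecule, the second half of the insertion into the S-H bond, computed in the gas phase.

One hydrogen, H7, has a different bonding partner on the two sides: on the left-hand side it is bonded to S7, on the right-hand side to Si6, in the pentafluorophenyl member and in the cyclopentyl member alike. The left-hand side of each reaction is a single molecule in which S7 has three bonds, to H7, to Si6 and to a methylene carbon, and bears a formal positive charge, while Si6 carries two other hydrogens and bears a formal negative charge. The right-hand side is a single neutral molecule with no formal charges: S7 has two bonds, and Si6 carries three hydrogens, the former H7 among them. Si6-H7 is the bond that the right-hand side has and the left-hand side has not; S7-H7 is the bond that is gone. The one group changed from member to member is the ring: in the pentafluorophenyl member a benzene ring bearing five fluorine atoms, in the cyclopentyl member a saturated five-membered carbon ring. On both sides of each reaction this ring stands at the end of a chain of two methylene carbons that joins it to S7. It sits further off, on neither S7 nor Si6 and next to neither, with two carbon atoms between it and S7.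

Two reaction energies within 1.0 kcal/mol of each other are too close to call; otherwise the more negative one is named as the lower; one definition serves both members: right-hand side less left-hand side, taken between the reactant and the product, each at its lowest located minimum; neither the kind of energy nor the medium changes: each number is an electronic reaction energy in the gas phase; the four numbers rest on the structures optimised at B3LYP-D3(BJ)/def2-SVP.

The pentafluorophenyl member has a reaction energy of -44.6 kcal/mol at B3LYP-D3(BJ)/def2-SVP, the cyclopentyl member one of -43.4 kcal/mol: the pentafluorophenyl member is lower in reaction energy by 1.2 kcal/mol.

Taken at B3LYP-D3(BJ)/def2-TZVP, the reaction energy is -45.2 kcal/mol in the pentafluorophenyl member's case and -43.6 kcal/mol in the cyclopentyl member's; the difference comes to 1.6 kcal/mol, and the lower value belongs to the pentafluorophenyl member.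

The difference, the cyclopentyl member's reaction energy less the pentafluorophenyl member's, is itself a reaction energy: that of a formal exchange, the cyclopentyl member's reaction run forwards and the pentafluorophenyl member's run backwards.

As the level changes, the pentafluorophenyl member's reaction energy shifts by -0.6 kcal/mol, the cyclopentyl member's by -0.2 kcal/mol; the difference was +1.2 kcal/mol and becomes +1.6 kcal/mol: a change of 0.4 kcal/mol.

For 123 counted pairs from 117 reactions of the class, a reaction energy shifts by 0.2 kcal/mol in the median, a difference by 0.2 kcal/mol (sizes only); eight in ten differences change by 0.5 kcal/mol at most; ranking is possible at B3LYP-D3(BJ)/def2-SVP for 60 pairs: at B3LYP-D3(BJ)/def2-TZVP the ranking comes out the same in 50, opposite in none, too close to call in 10; this pair is one of the pairs counted for the class.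

On a further pair from this class, the difference at B3LYP-D3(BJ)/def2-SVP is kept as the estimate at B3LYP-D3(BJ)/def2-TZVP, with 0.5 kcal/mol either way covering eight cases out of ten; in 50 of the 60 ranked pairs the lower member stays the same; single reaction energies are shifted no more than differences in this class: 0.2 kcal/mol against 0.2 kcal/mol in the median; the 0.5 kcal/mol reflects how the differences scatter, not how accurate either level is.

For this pair the rule is off by 0.4 kcal/mol, a miss within the 0.5 kcal/mol that covers eight pairs in ten; the ranking is the same both times: the pentafluorophenyl member lies lower at B3LYP-D3(BJ)/def2-SVP and at B3LYP-D3(BJ)/def2-TZVP.

How often such an estimate holds was counted on some computed cases of the class; for further cases it may hold less often.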